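Let us start with what is drawn on the board. One reactant is `C[S-:2]`, a sulfur S2 that carries a formal negative charge and a single methyl group. The other is `Fc1ccc([CH2:8][Br:5])cc1`, where C8 is a methylene carbon bonded to Br5 on one side and to a benzene ring on the other, with a fluorine at the ring position opposite C8. On going to `C[S:2][CH2:8]c1ccc(F)cc1` and `[Br-:5]`, S2-C8 forms and C8-Br5 breaks, and the negative charge ends up on Br5.

Before we look at any energy, we retell how a forecaster went at it from the structures alone. The forecaster reasoned that a soft, polarizable sulfur anion should pair well with a carbon that bears bromine. It expected the ring next to the reacting carbon to stabilise the transition state, and it expected nothing at that carbon to hinder a backside approach. The fluorine, it thought, should matter hardly at all. The forecaster concluded that the climb would be of middling height. For the reaction energy, the forecaster argued that the new bond to sulfur should be stronger than the bond given up, and that bromide should carry the charge better than sulfur does. It therefore expected heat to be released.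

Now we need a convention: barriers are counted from the separated molecules; the geometries were optimised in that medium too; unless something else is named they are given in electronic energy, in a conductor-like polarizable continuum model of acetonitrile, at ωB97M-V/def2-TZVP//B3LYP-D3(BJ)/ma-def2-SVP (with p functions on hydrogen). For the climb to the saddle point we then have a barrier of 4.3 kcal/mol in electronic energy above the separated molecules at ωB97M-V/def2-TZVP//B3LYP-D3(BJ)/ma-def2-SVP (with p functions on hydrogen) in a conductor-like polarizable continuum model of acetonitrile. On that height, the blind forecast of 12.0 kcal/mol for the barrier in electronic energy above the separated molecules at ωB97M-V/def2-TZVP//B3LYP-D3(BJ)/ma-def2-SVP (with p functions on hydrogen) in a conductor-like polarizable continuum model of acetonitrile was 7.7 kcal/mol too high. Across the whole step the calculation finds a reaction energy of -41.4 kcal/mol in electronic energy between the separate, relaxed molecules of the two sides at ωB97M-V/def2-TZVP//B3LYP-D3(BJ)/ma-def2-SVP (with p functions on hydrogen) in a conductor-like polarizable continuum model of acetonitrile. The blind forecast of -21.0 kcal/mol for the reaction energy in electronic energy between the separate, relaxed molecules of the two sides at ωB97M-V/def2-TZVP//B3LYP-D3(BJ)/ma-def2-SVP (with p functions on hydrogen) in a conductor-like polarizable continuum model of acetonitrile was 20.4 kcal/mol too high.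

That was one way of quoting this saddle point. We keep the geometries and change the level: the barrier in electronic energy above the separated molecules in a conductor-like polarizable continuum model of acetonitrile, always with the saddle point and the minima on both sides as optimised at B3LYP-D3(BJ)/ma-def2-SVP (with p functions on hydrogen), comes to -0.1 kcal/mol at B3LYP-D3(BJ)/ma-def2-SVP (with p functions on hydrogen), -1.1 kcal/mol at B3LYP-D3(BJ)/def2-TZVP, 1.7 kcal/mol at PBE0-D3(BJ)/def2-TZVP, 5.5 kcal/mol at ωB97X-D/def2-TZVP and 4.3 kcal/mol at ωB97M-V/def2-TZVP.

What remains is the medium. With the geometries again kept as they are, going from the gas phase to a conductor-like polarizable continuum model of dichloromethane at B3LYP-D3(BJ)/ma-def2-SVP (with p functions on hydrogen), both on the geometries optimised in a conductor-like polarizable continuum model of acetonitrile, in electronic energy, raises the barrier, counted from the separated molecules, by 18.9 kcal/mol. For the medium we have been working in, going from the gas phase to a conductor-like polarizable continuum model of acetonitrile at B3LYP-D3(BJ)/ma-def2-SVP (with p functions on hydrogen), both on the geometries optimised in a conductor-like polarizable continuum model of acetonitrile, in electronic energy, raises the barrier, counted from the separated molecules, by 20.7 kcal/mol. And for the third one, going from the gas phase to a conductor-like polarizable continuum model of water at B3LYP-D3(BJ)/ma-def2-SVP (with p functions on hydrogen), both on the geometries optimised in a conductor-like polarizable continuum model of acetonitrile, in electronic energy, raises the barrier, counted from the separated molecules, by 21.0 kcal/mol.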